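`[CH:9]#[N+:6][CH2-:4].COC(=O)C[C:7]#[CH:5]`

You ask: how does the barrier of this ring closure shift when the group on C9 is varied, and what else shifts with it?

Let us look at the drawing before any energy, with the hydrogen member as our example: `[CH:9]#[N+:6][CH2-:4].COC(=O)C[C:7]#[CH:5]>>COC(=O)C[C:7]1=[CH:5][CH2:4][N:6]=[CH:9]1`. One partner is `[CH:9]#[N+:6][CH2-:4]`, a chain of three heavy atoms. C9 carries a single hydrogen here and is joined by a triple bond to N6, which bears a formal plus charge. N6 is joined in turn to C4, a methylene end with a formal minus charge. The other partner is `[CH:5]#[C:7]CC(=O)OC`. Its triple bond runs between C5, the terminal carbon with its hydrogen, and C7, which carries a methylene group that links it to the methyl ester group. Two bonds form, C9-C7 and C4-C5. The product is `COC(=O)C[C:7]1=[CH:5][CH2:4][N:6]=[CH:9]1`, with a five-membered ring. Going round that ring we meet C7, C5, C4, N6 and C9.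

Now the other members. The phenyl member starts from `[CH2-:4][N+:6]#[C:9]c1ccccc1`, the ethyl member from `[CH2-:4][N+:6]#[C:9]CC`, and the 4-fluorophenyl member from `[CH2-:4][N+:6]#[C:9]c1ccc(F)cc1`. The alkyne is the same molecule throughout, and C4 remains a methylene end in every member. The one difference sits directly on C9, an atom that receives a new bond. As drawn, the members fall into three kinds. In the hydrogen member, C9 bears hydrogen alone. In the ethyl member, C9 bears a saturated carbon, a methylene with a methyl group on it. In the phenyl and 4-fluorophenyl members, C9 bears a ring carbon, and these two differ by one fluorine, placed on the ring position opposite the attachment to C9.

What would a forecaster expect from the structures alone? The forecaster reasoned that the dipole would react by giving electron density from its filled orbital to the alkyne. The forecaster argued that anything delocalising that density should slow the reaction, and that a large group at C9 would be felt directly in the new bond to C7. The forecaster expected that the hydrogen member would have the lowest barrier, because its C9 would be unencumbered and it would have no conjugation to sacrifice. The forecaster reasoned that the ethyl group would help weakly through induction, but that it would also shield the approach to C7, which should place the ethyl member a little above hydrogen. The forecaster thought that the phenyl ring would stabilise the reactant by conjugation, and that this gain would be partly lost as C9 bends toward C7, so the barrier should climb above both. The forecaster argued that the fluorine would pull a little density out of the filled orbital, so the 4-fluorophenyl member should stand marginally above phenyl.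

With that expectation in hand, we turn to the calculation. Unless the sentence names something else, read every energy as electronic energy at ωB97M-V/def2-TZVP on geometries from B3LYP-D3(BJ)/def2-SVP in the gas phase and every barrier as measured from the separated molecules.

The blind forecast that the barriers would rise in the order the hydrogen member, the ethyl member, the phenyl member and the 4-fluorophenyl member does not hold: in rising order of the barrier in electronic energy above the separated molecules at ωB97M-V/def2-TZVP//B3LYP-D3(BJ)/def2-SVP in the gas phase: the phenyl member, 5.4 kcal/mol, and the ethyl member, 5.5 kcal/mol, and the 4-fluorophenyl member, 5.9 kcal/mol, about the same; the hydrogen member, 7.4 kcal/mol. The whole series spans a range of 2.0 kcal/mol between the lowest and the highest value of the barrier in electronic energy above the separated molecules at ωB97M-V/def2-TZVP//B3LYP-D3(BJ)/def2-SVP in the gas phase in the series.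

Which other quantity might go along with these barriers? Does the reaction energy go along with the barrier here? In rising order of the reaction energy in electronic energy between the separate, relaxed molecules of the two sides at ωB97M-V/def2-TZVP//B3LYP-D3(BJ)/def2-SVP in the gas phase: the ethyl member, -98.6 kcal/mol; the phenyl member, -97.3 kcal/mol, and the 4-fluorophenyl member, -97.1 kcal/mol, and the hydrogen member, -96.7 kcal/mol, about the same.

Another candidate is the length of the bond that closes at the carbon bearing the varied group. In rising order of the length of C9-C7 at the transition state: the 4-fluorophenyl member, 2.44 Å, and the phenyl member, 2.44 Å, and the hydrogen member, 2.45 Å, about the same; the ethyl member, 2.50 Å. Now set the two forming bonds of one saddle point against each other: C4-C5 at the transition state of the ethyl member, 2.44 Å, is shorter than C9-C7, 2.50 Å. Elsewhere in the series, C9-C7 at the transition state of the hydrogen member, 2.45 Å, and C4-C5, 2.44 Å, are about the same, and C9-C7 at the transition state of the phenyl member, 2.44 Å, and C4-C5, 2.46 Å, are about the same. C9-C7 at the transition state of the 4-fluorophenyl member, 2.44 Å, and C4-C5, 2.46 Å, are about the same.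

How far have the two bonds come at the saddle point? To answer, note that by bond order is meant the Wiberg bond order in the IAO basis, at B3LYP-D3(BJ)/def2-SVP. The transition state is early in all four members. On average the two forming bonds stand at 20% of their change in bond order at the transition state of the hydrogen member, and on average the two forming bonds stand at 20% of their change in bond order at the transition state of the ethyl member. On average the two forming bonds stand at 20% of their change in bond order at the transition state of the phenyl member, and on average the two forming bonds stand at 20% of their change in bond order at the transition state of the 4-fluorophenyl member. Bond by bond, C4-C5 and C9-C7 are about equally far along at the transition state of the ethyl member, and at the transition state of the 4-fluorophenyl member, C4-C5 and C9-C7 are about equally far along.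

How evenly the two bonds change has its own figure. Here the optimised structures carry a synchronicity of 0.93 at the transition state of the hydrogen member and a synchronicity of 0.93 at the transition state of the phenyl member. Beside these stand a synchronicity of 0.93 at the transition state of the ethyl member and a synchronicity of 0.94 at the transition state of the 4-fluorophenyl member.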